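Bonds to make and break, read off `O=[c:9]1[o:5][n:8][c:3](-[c:1]2ccccc2Br)[o:7]1>>O=[C:9]=[O:5].Brc1cccc[c:1]1[N:8]=[C:3]=[O:7]`: C1-N8 has to be made, and C1-C3, N8-O5 and C9-O7 have to be broken.

As drawn, from left to right, this step is a loss of carbon dioxide from a dioxazolone to an isocyanate (the Lossen type).

Note to self, get the structure straight. The starting material is one neutral molecule with no formal charges. Its heterocycle is a five-membered ring running C9, O5, N8, C3, O7 and back to C9, so the ring holds two carbons, two oxygens and one nitrogen. O5 links C9 to N8, and O7 links C9 to C3. C9 sits between the two ring oxygens and carries the exocyclic carbonyl oxygen, the one oxygen here without a label. C3, the other ring carbon, carries the aryl group through C1. That aryl group is a benzene ring with a bromine on the carbon next to C1, the ortho position; the other four carbons of the benzene ring each carry a hydrogen. Neither C3 nor N8 carries a hydrogen, and N8 has just its two ring neighbours, O5 and C3.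

Three bonds break and one forms. N8-O5 breaks and C9-O7 breaks, so the five-membered ring is cut in two places and falls into two fragments: O5 and C9 with the carbonyl oxygen, and N8 and C3 with O7. C1-C3 breaks and C1-N8 forms, so the aryl carbon C1 trades C3 for N8 as its partner. O5-C9 rises to a double bond, and C3-O7 rises to a double bond. The bromine and the benzene ring keep all their bonds, and no hydrogen changes place. New on the product side: carbon dioxide, with C9 double-bonded to both its oxygens, and the isocyanate, where N8 now bears the aryl group and C3 bears just N8 and O7.

Counted from the reactant at its lowest located minimum; in this class one molecule passes through the saddle point; all at B3LYP-D3(BJ)/def2-SVP, geometries and harmonic frequencies too, as an ideal gas at 298.15 K and 1 atm. The Gibbs free energy of activation is the electronic barrier plus the changes in zero-point energy and thermal enthalpy, plus the entropy term, which is minus the temperature times the change in entropy. The barrier goes from 38.8 kcal/mol in electronic energy to 34.8 kcal/mol in free energy: by -4.0 kcal/mol. One molecule keeps its translation and nearly all its rotation: the entropy term alone comes to -1.6 kcal/mol. Over 233 counted reactions of the class: a median of -4.2 kcal/mol, -4.8 kcal/mol to -3.7 kcal/mol for four in five; here it lies inside that range. Taking 4.2 kcal/mol off the electronic barrier of each of these reactions gave the one in free energy to within 0.6 kcal/mol in at least four cases in five: the margin to keep. What the median correction gives here, 34.6 kcal/mol, misses the computed 34.8 kcal/mol by 0.2 kcal/mol: inside the margin.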